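In `c1ccc([C:10]([CH:8]=[C:3]=[O:5])=[O:9])cc1` a phenyl group sits on C10, which also carries the carbonyl oxygen O9, and the neighbouring C8 bears one hydrogen and is doubly bonded to C3, the ketene carbon, which holds O5 by a double bond. In `CO[C:1]#[CH:2]` a methoxy group sits on the alkyne carbon C1, and the other alkyne carbon, C2, bears one hydrogen. The two molecules join to `CO[c:1]1[o:9][c:10](-c2ccccc2)[cH:8][c:3](=[O:5])[cH:2]1`. As drawn, from left to right, this step is a [4+2] cycloaddition of an alpha-oxoketene with an alkyne to a 4H-pyran-4-one. Two bonds form, and each joins one molecule to the other. O9-C1 is a new bond from the carbonyl oxygen to the alkyne carbon that bears the methoxy group, and C1 then carries two oxygens. C3-C2 is a new bond from the ketene carbon to the alkyne carbon that bears the hydrogen. The chain O9, C10, C8, C3 of the first molecule and the pair C1, C2 of the second make up a six-membered ring. Within the chain, O9-C10 drops to a single bond, C8-C3 drops to a single bond, and C10-C8 rises to a double bond. C1-C2, a triple bond in the alkyne, is a double bond in the product. O9 is the ring oxygen, flanked by C1 with its methoxy group and C10 with its phenyl group, and C3, bonded to O5, is the ketone carbon of the ring, opposite O9. The zero of every barrier is the separated molecules; nothing was optimised in a solvent model: the gas-phase geometries are kept, and the energy in such a model is computed on them as they are; one level serves throughout, B3LYP-D3(BJ)/def2-SVP, and the energies are electronic. The barrier of this step is 3.0 kcal/mol in the gas phase, 4.6 kcal/mol in a conductor-like polarizable continuum model of toluene, a shift of +1.6 kcal/mol with the change of medium. With 277 steps of this class counted, the median of the shifts is +1.4 kcal/mol, and +0.8 kcal/mol to +1.8 kcal/mol is the span of eight in ten; this step is one of the counted; it lies within that span. As for a further step of this class, to get the barrier in the conductor-like model of toluene, add 1.4 kcal/mol to the one in the gas phase; the margin on that is 0.6 kcal/mol, the span's greatest distance from the median; such a margin leaves the continuum model's own error aside. Carried out on this step, the rule gives 3.0 kcal/mol plus 1.4 kcal/mol, that is 4.4 kcal/mol, and the calculation in the conductor-like model of toluene has 4.6 kcal/mol, so that 0.2 kcal/mol lies between the two, inside the margin; the barrier in the gas phase, left as it is, lies 1.6 kcal/mol from the value computed in the conductor-like model of toluene.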